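In the first reactant, `C[Si](C)(C)/[CH:9]=[CH:4]/[CH2:8][B:1](Cl)Cl`, a dichloroboryl group sits on the methylene carbon C8 and a trimethylsilyl group sits on C9. C4 stands between them, joined to C9 by the double bond and to C8 by a single bond. The second reactant, `Clc1ccc(/[CH:9]=[CH:4]/[CH2:8][B:1](Cl)Cl)cc1`, has the same chain with a 4-chlorophenyl group on C9. That group is the one change, and it stands on the very atom that receives the boron.

Both reactions are drawn alike, here for the first member: `C[Si](C)(C)/[CH:9]=[CH:4]/[CH2:8][B:1](Cl)Cl>>C[Si](C)(C)[C@H:9]([CH:4]=[CH2:8])[B:1](Cl)Cl`. Boron moves from one end of the three-carbon chain to the other. B1-C9 forms and B1-C8 breaks, while C8-C4 rises to a double bond and C4-C9 drops to a single bond.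

What does the group on C9 do to the barrier? The forecaster reasoned that conjugation between the 4-chlorophenyl ring and the double bond would stabilize that reactant, and that this conjugation would be largely lost on the way to the transition state. The forecaster reasoned that this loss would raise the barrier of the 4-chlorophenyl member. It reasoned that the trimethylsilyl reactant would have no such stabilization, and that silicon would help to carry the negative charge building on C9. The forecaster expected the trimethylsilyl member to have the lower barrier, and it guessed how wide the gap would be.

Barriers are counted from the reactant at its lowest located minimum; unless something else is named they are given in electronic energy, in the gas phase, at ωB97M-V/def2-TZVP//B3LYP-D3(BJ)/def2-SVP. The blind forecast that the trimethylsilyl member would have the lower barrier holds: the barrier in electronic energy above the reactant at its lowest located minimum at ωB97M-V/def2-TZVP//B3LYP-D3(BJ)/def2-SVP in the gas phase for the trimethylsilyl member, 19.0 kcal/mol, is lower than that for the 4-chlorophenyl member, 22.5 kcal/mol. As to the size of the gap, the blind forecast of 3.0 kcal/mol for the gap by which the trimethylsilyl member would lie below the other, both barriers taken in electronic energy above the reactant at its lowest located minimum at ωB97M-V/def2-TZVP//B3LYP-D3(BJ)/def2-SVP in the gas phase, came out 0.5 kcal/mol too small, which counts as a hit. Set side by side in the calculation, the barrier in electronic energy above the reactant at its lowest located minimum at ωB97M-V/def2-TZVP//B3LYP-D3(BJ)/def2-SVP in the gas phase of the 4-chlorophenyl member lies 3.5 kcal/mol above that of the trimethylsilyl member.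

What do the two transition states look like, bond by bond? The bond orders are of Wiberg's kind, in the IAO basis, at B3LYP-D3(BJ)/def2-SVP. The varied group stands on C9. The question therefore goes to B1-C9. In the optimised structures, B1-C9 at the transition state of the trimethylsilyl member, 1.77 Å, and that bond at the transition state of the 4-chlorophenyl member, 1.75 Å, are about the same. How far has this bond come? The share of its change in bond order that B1-C9 has made at the transition state of the 4-chlorophenyl member, 66%, is larger than that at the transition state of the trimethylsilyl member, 58%.

B1-C8 is the bond that breaks, at the other end of the chain. Its distance comes next: B1-C8 at the transition state of the 4-chlorophenyl member, 1.90 Å, is longer than that bond at the transition state of the trimethylsilyl member, 1.84 Å. Its progress is the companion question: B1-C8 has covered 43% of the way to its product bond order at the transition state of the trimethylsilyl member, and B1-C8 has covered 48% of the way to its product bond order at the transition state of the 4-chlorophenyl member.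

How do the two boron-carbon bonds stand within each member? At the transition state of the trimethylsilyl member, B1-C8 is less advanced than B1-C9. Likewise, at the transition state of the 4-chlorophenyl member, B1-C8 is less advanced than B1-C9. As for the place of the saddle point along the path, the transition state is central in both members.

Where does each step end? The reaction energy in electronic energy between the separate, relaxed molecules of the two sides at ωB97M-V/def2-TZVP//B3LYP-D3(BJ)/def2-SVP in the gas phase for the trimethylsilyl member, -4.9 kcal/mol, is lower than that for the 4-chlorophenyl member, 4.5 kcal/mol.

Does the B1-C8 distance at the transition state go along with the barrier here?

In this pair the lower barrier in electronic energy above the reactant at its lowest located minimum at ωB97M-V/def2-TZVP//B3LYP-D3(BJ)/def2-SVP in the gas phase goes with the shorter B1-C8 distance at the transition state.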